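Let us read the bonds that change off the drawing: `C=[C:2]=[C:9](C)[CH:7](C)[C:5](N)=O>>C=[C:2]([C:5](N)=O)/[C:9](C)=[CH:7]\C`. On the left we have an allene whose inner end carries a methyl group and a methine carbon, and that methine holds a methyl group and the primary amide. On the right we have a diene with the amide on the former central allene carbon. C5-C2 forms and C5-C7 breaks; the amide carbon migrates, and the reacting atoms close a ring of four.

The IAO charges on the labelled atoms, at B3LYP-D3(BJ)/def2-SVP, in e, each at the reactant end of the path, at the transition state and at the product end: C5 0.43, 0.40, 0.42; C7 -0.14, -0.18, -0.14; C9 -0.03, 0.18, -0.01; C2 0.00, -0.06, -0.06.

C9 is the allene terminus with the methyl group, lying between the carbon that the amide leaves and the carbon where it arrives, and of the three places it is at the transition state that C9 is most positive: by 0.21 e against the reactant end of the path, by 0.19 e against the product end. Taken together, the labelled atoms bear more charge, whatever its sign, at the transition state than at either end of the path.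

The Wiberg bond orders (IAO basis, at B3LYP-D3(BJ)/def2-SVP) of the bonds that change, again at the reactant end of the path, the transition state and the product end: C5-C2 0.00, 0.63, 0.96; C5-C7 0.93, 0.63, 0.01; C9-C7 0.97, 1.15, 1.85; C2-C9 1.87, 1.26, 1.00.

C5 is the carbonyl carbon of the amide, held by both of its ring neighbours while it crosses, and at the transition state C5-C2, which forms, has gone through 66% of its change in bond order, the most among the bonds that form or break, and C5-C7, which breaks, through 33%, the least. Over the bonds that form or break (C5-C2 and C5-C7), and not over those that only change their order, the synchronicity at the transition state comes to 0.67; at 1 all of them would have gone through the same share of their change in bond order.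

C9 itself has no bond to the amide carbon on either side of the drawing; its two changing bonds are the allene double bond and the single bond to the methine carbon. Reactant end of the path, transition state, product end: in that order, the sum of the Wiberg orders of the changing bonds that end at one atom: C9 (C9-C7 and C2-C9): 2.84, 2.41, 2.85, the transition state's the lowest of the three. Of every 100 labelled carbon and hydrogen atoms, in the steps computed for this set as this one was, that have two or more changing bonds and are more positive at the transition state than at either end of the path, the sum of these bonds' orders is lowest at the transition state, by 0.10 or more against both ends, in 84, neither lowest nor highest by that much in 15, and highest in 1; C9 is one of the 84 with the lowest sum at the transition state.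

For this migration of the amide group across the methyl-bearing carbon, we get from the calculation a 78.5 kcal/mol barrier in electronic energy above the minimum at the reactant end of the path at ωB97M-V/def2-TZVP//B3LYP-D3(BJ)/def2-SVP in the gas phase.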